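`[CH2:3]=[N+:5]=[N-:2].COC(OC)[C:7]1=[CH:8]CCC1`

Five atoms make up the ring in which the bonds change: C3, N5 and N2 of the diazo compound, and C7 and C8 of the alkene. The reaction as drawn is `[CH2:3]=[N+:5]=[N-:2].COC(OC)[C:7]1=[CH:8]CCC1>>COC(OC)[C@@:7]12CCC[C@@H:8]1[CH2:3][N:5]=[N:2]2`. The step drawn here, read from left to right, is a 1,3-dipolar cycloaddition of a diazo compound to an alkene.

The diazo compound `[CH2:3]=[N+:5]=[N-:2]` is a chain of three heavy atoms. C3 is a methylene end bonded to N5, N5 carries the formal positive charge, and the terminal N2 carries the formal negative charge. The alkene `COC(OC)[C:7]1=[CH:8]CCC1` is a five-membered carbocycle whose double bond joins C7 and C8, with three methylene groups completing that ring. C7 bears the dimethoxymethyl group, an acetal carbon with two methoxy groups on it, and C8 bears one hydrogen.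

In the drawn product `COC(OC)[C@@:7]12CCC[C@@H:8]1[CH2:3][N:5]=[N:2]2`, two bonds form: C3-C8 and N2-C7. These close a new five-membered ring of C3, N5, N2, C7 and C8, and that ring shares the C7-C8 bond with the carbocycle. C7 ends up with four neighbours other than hydrogen: N2, C8, a ring methylene and the acetal carbon. C8 keeps its hydrogen. Every atom of both partners stays in the product. C8-C7 drops to a single bond, and C3-N5 drops to a single bond. N5-N2 is drawn double on both sides.

The setting, unless another is named: electronic energy, B3LYP-D3(BJ)/def2-SVP, the gas phase, with a barrier measured from the complex of the two partners. For the bonds, the bond orders are of Wiberg's kind, in the IAO basis. The pairs of atoms to look at are C3 with C8 and N2 with C7. 24% of the way along the stretch of the path in which the bonds change, the electronic energy at B3LYP-D3(BJ)/def2-SVP in the gas phase lies 15.7 kcal/mol above the complex of the two partners; C3-C8 measures 2.36 Å (bond order 0.21), N2-C7 measures 2.43 Å (0.16).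

Where does the transition state lie? The transition state lies at 34% of the stretch of the path in which the bonds change. How far have the two forming bonds changed there? The two forming bonds have made 31% of their change in bond order at the transition state, on average: by that measure (under 40% early, over 60% late) it is early; where it lies on the way, in per cent of the stretch, is another measure. How high is that saddle point? The calculation gives a barrier that comes to 17.0 kcal/mol in electronic energy above the complex of the two partners at B3LYP-D3(BJ)/def2-SVP in the gas phase. Beside it stands a barrier that comes to 19.3 kcal/mol in electronic energy above the complex of the two partners at ωB97M-V/def2-TZVP//B3LYP-D3(BJ)/def2-SVP in the gas phase. The path runs in one stage.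

On the other side of the saddle point, C3-C8 and N2-C7 are again the bonds to look at. 75% of the way along the stretch of the path in which the bonds change, the electronic energy at B3LYP-D3(BJ)/def2-SVP in the gas phase lies 8.2 kcal/mol below the complex of the two partners; C3-C8 measures 1.70 Å (bond order 0.90), N2-C7 measures 1.98 Å (0.68). The path goes on beyond the point at 75% of that stretch: the energy there is still 22.0 kcal/mol above the minimum at the product end of the path. In the calculation, the step has a reaction energy of -30.2 kcal/mol in electronic energy between the minima at the two ends of the path at B3LYP-D3(BJ)/def2-SVP in the gas phase.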